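`N#CC[N:2]=[N+:1]=[N-:5].CCC[CH:4]=[CH2:9]>>CCC[C@@H:4]1[N:2](CC#N)[N:1]=[N:5][CH2:9]1`

Of the three nitrogens of the azide group, does the middle one, drawn with the positive formal charge, change its charge most on the way to the transition state?

An azide that bears a cyanomethyl group meets a terminal alkene that bears a propyl chain. The product is a ring of five atoms, three nitrogens and two carbons. Two bonds form: N2-C4 and N5-C9. As for the starting point, at the reactant end of the path the two partners lie side by side in one complex.

The IAO charges on the labelled atoms, at B3LYP-D3(BJ)/def2-SVP, in e, each at the reactant end of the path, at the transition state and at the product end: N2 -0.29, -0.23, -0.12; N1 0.33, 0.18, -0.03; N5 -0.14, -0.14, -0.18; C4 -0.12, -0.07, -0.03; C9 -0.31, -0.30, -0.18.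

In the calculation, among the labelled atoms N1 has become more negative by 0.15 e on the way to the transition state, more than any other. N1 is the middle nitrogen of the azide group, drawn with a positive formal charge in the azide and with none in the product ring, where it sits between the nitrogen that holds the cyanomethyl group and the nitrogen joined to the ring methylene.

The larger part of the shift in charge on the labelled atoms takes place after the transition state.

Once more in the order reactant end of the path, transition state, product end, the bonds that change have these Wiberg orders (IAO basis, at B3LYP-D3(BJ)/def2-SVP): N2-C4 0.00, 0.29, 0.95; N5-C9 0.00, 0.37, 1.00; N2-N1 1.50, 1.39, 1.13; C4-C9 1.97, 1.56, 0.99; N1-N5 2.34, 2.11, 1.83.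

Over the bonds that form or break (N2-C4 and N5-C9), and not over those that only change their order, the synchronicity at the transition state comes to 0.90; at 1 all of them would have gone through the same share of their change in bond order.

N5-C9 joins the end nitrogen of the azide group to the methylene end of the alkene. N5-C9 makes up 62% of the stretching of the two forming bonds in the transition state's imaginary mode (361i cm-1): the largest share.

N1 takes part in neither of the two new bonds, and both of its own bonds stay within the chain of three nitrogens. The Wiberg orders of an atom's own changing bonds, summed at the reactant end of the path, then at the transition state, then at the product end: N1 (N2-N1 and N1-N5): 3.84, 3.50, 2.96, with a value at the transition state that is neither its lowest nor its highest by as much as 0.10.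

For the ring closure of azide and alkene the computed result is a barrier in electronic energy above the separated molecules at ωB97M-V/def2-TZVP//B3LYP-D3(BJ)/def2-SVP in the gas phase that comes to 17.6 kcal/mol.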